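`CO[C@H:9]([C:3]#[CH:4])[O:8][CH:2]=[CH2:5]`

Let us start with the ring of six reacting atoms at the saddle point, and walk round it on the board: C9, C3, C4, C5, C2, O8. The reactant is `CO[C@H:9]([C:3]#[CH:4])[O:8][CH:2]=[CH2:5]`. C9 carries a methoxy group, the alkyne C3-C4, and the oxygen O8, which in turn holds the vinyl group made of C2 and C5. The product we draw beside it is `CO[CH:9]=[C:3]=[CH:4][CH2:5][CH:2]=[O:8]`.

We read the changes off the two drawings. C5-C4 forms, and that is the one new bond. O8-C9 breaks, and that is the one bond we give up. Around them the multiple bonds move along by one place. C2-O8 rises to a double bond, which gives us the aldehyde. C9-C3 rises to a double bond as well. C5-C2 drops to a single bond. The triple bond C3-C4 goes to a double bond, so C3 ends up as the middle carbon of an allene.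

The saddle point and the minima on both sides of it were optimised at B3LYP-D3(BJ)/def2-SVP. All other levels we write up are single points on those geometries.

What is open, then? How high is the barrier at the level of the geometries? What does each of the other levels make of this step? By how much does each differ from the first?

Before any energy goes on the board we fix our convention: unless something else is named, an energy here is an electronic energy at B3LYP-D3(BJ)/def2-SVP in the gas phase, and a barrier is counted from the reactant at its lowest located minimum.

For the climb from the reactant to the six-membered saddle point, we obtain a 22.0 kcal/mol barrier in electronic energy above the reactant at its lowest located minimum at B3LYP-D3(BJ)/def2-SVP in the gas phase. We keep to this family of levels for now. With the dispersion term left out, the computed value is a 24.5 kcal/mol barrier in electronic energy above the reactant at its lowest located minimum at B3LYP/def2-SVP//B3LYP-D3(BJ)/def2-SVP in the gas phase. The next entry on the board is a 22.5 kcal/mol barrier in electronic energy above the reactant at its lowest located minimum at B3LYP/6-31G(d)//B3LYP-D3(BJ)/def2-SVP in the gas phase. Then comes a 21.2 kcal/mol barrier in electronic energy above the reactant at its lowest located minimum at B3LYP-D3(BJ)/def2-TZVP//B3LYP-D3(BJ)/def2-SVP in the gas phase. Turning to the other family of levels, we write a 27.5 kcal/mol barrier in electronic energy above the reactant at its lowest located minimum at M06-2X/6-31G(d)//B3LYP-D3(BJ)/def2-SVP in the gas phase, and under it a 27.5 kcal/mol barrier in electronic energy above the reactant at its lowest located minimum at M06-2X/6-311+G(d,p)//B3LYP-D3(BJ)/def2-SVP in the gas phase.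

Now the shifts against the level of the geometries, in the same order. Going from B3LYP-D3(BJ)/def2-SVP to B3LYP/def2-SVP//B3LYP-D3(BJ)/def2-SVP, in electronic energy in the gas phase, raises the barrier, counted from the reactant at its lowest located minimum, by 2.5 kcal/mol. Going from B3LYP-D3(BJ)/def2-SVP to B3LYP/6-31G(d)//B3LYP-D3(BJ)/def2-SVP, in electronic energy in the gas phase, moves the barrier, counted from the reactant at its lowest located minimum, by 0.5 kcal/mol, which counts as about the same. Going from B3LYP-D3(BJ)/def2-SVP to B3LYP-D3(BJ)/def2-TZVP//B3LYP-D3(BJ)/def2-SVP, in electronic energy in the gas phase, moves the barrier, counted from the reactant at its lowest located minimum, by 0.8 kcal/mol, which counts as about the same. Going from B3LYP-D3(BJ)/def2-SVP to M06-2X/6-31G(d)//B3LYP-D3(BJ)/def2-SVP, in electronic energy in the gas phase, raises the barrier, counted from the reactant at its lowest located minimum, by 5.4 kcal/mol. Going from B3LYP-D3(BJ)/def2-SVP to M06-2X/6-311+G(d,p)//B3LYP-D3(BJ)/def2-SVP, in electronic energy in the gas phase, raises the barrier, counted from the reactant at its lowest located minimum, by 5.4 kcal/mol.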